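How far does the barrier of this step shift between two kinds of calculation, and what allowance do I carry to the next step of its kind?

Let's begin with the groups on and next to the reacting atoms, and for that we need the drawing: `C=[C:6](C)[NH:3]/[C:8](C)=[N:1]/C>>[H]/[N:3]=[C:8](\C)[N:1](C)[C:6](=C)C`

The steps classed with this one are steps that start from one molecule, taken from two public data sets and computed anew; they share one pattern of bonds with it: a carbon-nitrogen bond forms, a carbon-nitrogen bond breaks, a carbon-nitrogen single bond becomes a double bond and a carbon-nitrogen double bond becomes a single bond. Of a structure only the changing bonds, and which of them have an atom in common, decide on membership; 9 non-hydrogen atoms is the largest member's size.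

On the left stands an amidine with a hydrogen on one nitrogen and a methyl group on the other. N3 bears that hydrogen and links two carbons, C6 and C8. C6 is the inner carbon of an isopropenyl group: it carries a methyl group and is joined to a methylene end by a double bond. C8 carries a methyl group of its own and stands between the two nitrogens, with a double bond to N1. N1 bears a methyl group.

The isopropenyl group is the part that changes its nitrogen: N1-C6 forms and C6-N3 breaks. Between the same two nitrogens, C8-N3 rises to a double bond and N1-C8 drops to a single bond. At the saddle point the reacting atoms N1, C8, N3 and C6 form a ring of four atoms. The product is again an amidine, in which N1 now bears three carbons, namely its methyl group, C8 and C6, and N3 bears just its hydrogen beside the new double bond to C8.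

Gas phase, electronic energies, barriers from the minimum at the reactant end of the path; the geometries come from B3LYP-D3(BJ)/def2-SVP.

-0.4 kcal/mol: by so much this step's barrier moves from B3LYP/def2-SVP, 58.4 kcal/mol, to B3LYP-D3(BJ)/def2-SVP, 58.0 kcal/mol. The 83 steps of its class computed alike show 0.0 kcal/mol in the median for that change, eight of ten between -0.8 kcal/mol and +0.7 kcal/mol: this step lies inside that span. In the median the class hardly moves, by 0.0 kcal/mol: what matters is the allowance; what carries over to a next step computed alike is the barrier at B3LYP/def2-SVP plus the class's median, with an allowance of 0.8 kcal/mol, as an estimate of the barrier at B3LYP-D3(BJ)/def2-SVP: it held in eight of ten or more of these steps. This step's own barriers, 58.4 kcal/mol at B3LYP/def2-SVP and 58.0 kcal/mol at B3LYP-D3(BJ)/def2-SVP, differ by 0.4 kcal/mol; adding the median gives 58.4 kcal/mol and leaves 0.4 kcal/mol: within the allowance. This step belongs to the 83 steps counted.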